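The bonds that change here lie between a ketone fused to a pyridone ring and an iridium hydride, drawn as follows: `O=c1[nH]c2c(cc1S(=O)(=O)c1ccccc1)[C:6](=[O:4])CCC2.[IrH+:7]1<-2<-3<-4<-5(<-[NH2:3]CC[N:1]1S(=O)(=O)C)<-[cH]1[cH]5[cH]2[cH]4[cH-]13>>O=c1[nH]c2c(cc1S(=O)(=O)c1ccccc1)[C@H:6]([OH:4])CCC2.[Ir+:7]<-1<-2<-3<-45([N:1](CC[NH:3]5)S(=O)(C)=O)<-[cH]5[cH]4[cH]1[cH]3[cH-]25`. As drawn, C6-H7 and O4-H3 form, and Ir7-H7 and N3-H3 break. The step is a transfer of two hydrogens, one from iridium and one from nitrogen, to a carbonyl group. The ligands of Ir7 at the start include cyclopentadienyl and a mesylated ethylenediamine, while Ir7 also carries H7 as a hydride and N3 carries H3. Behind both geometries and energies stands OrbMol v2, which is a neural network potential. The charges drawn on the metal and on its ring cancel, and the complex is neutral. At the start and at the end the two molecules make up a single complex. The aromatic ring on C6 faces the ring ligand of Ir7, and the opposite arrangement was not computed.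

The forecaster was given the drawing, the kind of step, the method and a note on the starting form, but no number. The forecaster took the metal for a neutral, saturated hydride whose plain cyclopentadienyl ring and mesyl group left H7 only moderately hydridic, while the same mesyl group made the N3-H3 proton more acidic and a better hydrogen-bond donor to O4, a contact it placed already in the starting minimum. It judged the ketone activated, as C6 is attached to an electron-poor pyridone ring bearing a sulfonyl group, though the loss of conjugation at C6 was thought to cost something. It pictured a concerted, asynchronous outer-sphere step, with the hydride moving first and the proton following late as the developing alkoxide pulled H3, and from a hydrogen-bonded complex it took the barrier to be modest. The amido product and the alcohol still held to the amido nitrogen seemed to it only mildly uphill of the start, the lost hydride and conjugation just outweighing the new carbon-hydrogen and oxygen-hydrogen bonds. With so activated a ketone it placed the saddle point somewhat early to central, with H7 still well away from C6 and Ir7-H7 only moderately stretched.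

The calculation gave the following path. At the transition state the hydride lies nearer to carbon than to the metal but still bridges both, and the proton is on the move. Ir7-H7 is 1.60 Å before the step and 1.91 Å in the transition structure; for Ir7-H7 at the saddle point the guess came to 1.73 Å, 0.18 Å too short. C6-H7 moves from 1.23 Å in the transition state to 1.10 Å after the step; for C6-H7 in the transition state the guess stood at 1.52 Å, 0.29 Å too long. Before the step N3-H3 is 1.02 Å, at the transition state 1.20 Å, and O4-H3 is 0.97 Å after the step. The saddle-point length of O4-H3 is left out, as the method fixes it less well. O4-C6 moves from 1.22 Å through 1.33 Å at the saddle to 1.43 Å, and the angle Ir7-H7-C6 is 152° at the saddle point. Before the step Ir7-N3 is 2.13 Å, at the saddle point 2.08 Å, after the step 1.94 Å, and Ir7-N1 comes to 2.06 Å at the saddle point, against 2.08 Å before the step and 2.02 Å after the step.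

OrbMol v2 aims to copy ωB97M-V/def2-TZVPD; a small network trained at that level on similar steps corrected its electronic energies. Zero-point energy is left out of the electronic energies, while a hydrogen moves in this step. Counting starts at the starting form, with gas-phase electronic energy. The path carries a barrier that comes to 29.2 kcal/mol. The barrier counts from one arrangement and conformer of the partners, and a lower one may exist. The forecast of 9.0 kcal/mol for the barrier proved 20.2 kcal/mol too low. The second minimum sits 12.3 kcal/mol above the first, which leaves 16.9 kcal/mol for the reverse step. For the end minus the start the forecast stood at 3.0 kcal/mol, 9.3 kcal/mol too low.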